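Start from the drawn step: `FC(F)(F)[C:4](=[CH2:2])[CH-:8][N+:9]#[C:5]c1cccnc1>>FC(F)(F)[C:4]1=[CH:8][N:9]=[C:5](c2cccnc2)[CH2:2]1`. The trifluoromethyl group sits on C4, the carbon that carries the methylene end C2 and is joined to C8. A pyridine ring sits on C5, at the other end of the chain, beyond N9. C8 bears one hydrogen and the formal negative charge; N9 bears the formal positive charge. C5-C2 forms, and the product has a five-membered ring. C8-C4 rises to a double bond, and C4-C2 drops to a single bond. C5-N9 is drawn triple on the left and double on the right. The step drawn here, read from left to right, is a 1,5-electrocyclisation of a C-vinyl nitrile ylide.

What has to be known about this closure? How high is the saddle point above the reactant, and what energy separates the reactant from the product? A sceptic adds a further question: what does each of several levels give for these quantities? The saddle point and the minima on both sides were optimised at B3LYP-D3(BJ)/def2-SVP, and every other level here is a single point on those geometries. The setting, unless another is named: electronic energy, B3LYP-D3(BJ)/def2-SVP, the gas phase, with a barrier measured from the reactant at its lowest located minimum.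

At the geometry's own level, the saddle point comes with a barrier of 11.9 kcal/mol above the reactant at its lowest located minimum, in electronic energy at B3LYP-D3(BJ)/def2-SVP in the gas phase. The step as a whole carries a reaction energy of -44.5 kcal/mol between the reactant and the product, each at its lowest located minimum, in electronic energy at B3LYP-D3(BJ)/def2-SVP in the gas phase.

Now take B3LYP/6-31G(d), on a different basis set. What barrier does it give? The calculation arrives at a barrier of 11.9 kcal/mol above the reactant at its lowest located minimum, in electronic energy at B3LYP/6-31G(d)//B3LYP-D3(BJ)/def2-SVP in the gas phase. What is the shift? From B3LYP-D3(BJ)/def2-SVP to B3LYP/6-31G(d)//B3LYP-D3(BJ)/def2-SVP the barrier, counted from the reactant at its lowest located minimum, moves by 0.0 kcal/mol: the two values count as about the same; both barriers are in electronic energy in the gas phase. For the whole step, the figure is a reaction energy of -45.5 kcal/mol between the reactant and the product, each at its lowest located minimum, in electronic energy at B3LYP/6-31G(d)//B3LYP-D3(BJ)/def2-SVP in the gas phase.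

A second functional can be tried on the basis set of the geometries: what does ωB97X-D/def2-SVP give? The saddle point now carries a barrier of 11.9 kcal/mol above the reactant at its lowest located minimum, in electronic energy at ωB97X-D/def2-SVP//B3LYP-D3(BJ)/def2-SVP in the gas phase. And the shift? From B3LYP-D3(BJ)/def2-SVP to ωB97X-D/def2-SVP//B3LYP-D3(BJ)/def2-SVP the barrier, counted from the reactant at its lowest located minimum, moves by 0.0 kcal/mol: the two values count as about the same; both barriers are in electronic energy in the gas phase. The whole step comes with a reaction energy of -52.1 kcal/mol between the reactant and the product, each at its lowest located minimum, in electronic energy at ωB97X-D/def2-SVP//B3LYP-D3(BJ)/def2-SVP in the gas phase.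

One case remains: that second functional on another basis set, ωB97X-D/6-311+G(d,p). Here the saddle point carries a barrier of 11.0 kcal/mol above the reactant at its lowest located minimum, in electronic energy at ωB97X-D/6-311+G(d,p)//B3LYP-D3(BJ)/def2-SVP in the gas phase. How large is the shift? With B3LYP-D3(BJ)/def2-SVP as the reference, ωB97X-D/6-311+G(d,p)//B3LYP-D3(BJ)/def2-SVP moves the barrier, counted from the reactant at its lowest located minimum, by no more than 0.9 kcal/mol, in electronic energy in the gas phase: the two values count as about the same. For the whole step, the calculation ends with a reaction energy of -51.8 kcal/mol between the reactant and the product, each at its lowest located minimum, in electronic energy at ωB97X-D/6-311+G(d,p)//B3LYP-D3(BJ)/def2-SVP in the gas phase.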